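`c1ccc(O[C:3]([CH:6]=[C:7]=[O:1])=[O:2])cc1.C1CC1[CH:8]=[O:10]>>c1ccc(O[C:3]2=[CH:6][C:7](=[O:1])[O:10][C@@H:8](C3CC3)[O:2]2)cc1`

`c1ccc(O[C:3]([CH:6]=[C:7]=[O:1])=[O:2])cc1.[CH2:8]=[O:10]>>c1ccc(O[C:3]2=[CH:6][C:7](=[O:1])[O:10][CH2:8][O:2]2)cc1`

Read from left to right, both reactions drawn here are of one class: each is a [4+2] cycloaddition of an alpha-oxoketene with a carbonyl compound to a 1,3-dioxin-4-one.

The single change between the two drawings is the group on C8: a cyclopropyl ring in the cyclopropyl member, a hydrogen in the hydrogen member. One partner is the same molecule in both members, an alpha-oxoketene carrying a phenyl ester. Reading along its chain, the phenoxy oxygen is on C3, C3 has a double bond to O2 and a single bond to C6, C6 carries one hydrogen and has a double bond to C7, and C7 has a double bond to O1. The other partner is an aldehyde with its carbonyl between C8 and O10: cyclopropanecarbaldehyde in the cyclopropyl member, formaldehyde in the hydrogen member.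

Two bonds form in both members, O2-C8 and C7-O10. Nothing comes off either molecule: each product holds every atom of its two partners. C3-C6 rises to a double bond. O2-C3 drops to a single bond, C6-C7 drops to a single bond, and C8-O10 drops to a single bond. The changed group is bonded directly to C8, an atom that gains a bond, and its own bonds stay as drawn.

Each product is a six-membered ring of four carbons and two oxygens. Its atoms run C8, O2, C3, C6, C7, O10 and back to C8. The phenoxy group stays on C3, and O1 remains a carbonyl oxygen on C7. In the cyclopropyl member's product, C8 carries the cyclopropyl ring and one hydrogen and is drawn as one stereoisomer; in the hydrogen member's product, C8 carries two hydrogens.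

All barriers here are electronic energies in the gas phase; the energies at both levels rest on the geometries optimised at B3LYP-D3(BJ)/def2-SVP; both members' barriers are counted from the separated molecules; which barrier is the lower is said only for gaps over 1.0 kcal/mol.

The barriers at M06-2X/def2-TZVP are 4.6 kcal/mol for the cyclopropyl member and 5.7 kcal/mol for the hydrogen member; between the two lies a gap of 1.1 kcal/mol, the cyclopropyl member being the lower.

At ωB97M-V/def2-TZVP the calculation gives 3.3 kcal/mol for the cyclopropyl member and 4.4 kcal/mol for the hydrogen member: the two lie 1.1 kcal/mol apart, and the cyclopropyl member has the lower barrier.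

The barriers move by -1.3 kcal/mol for the cyclopropyl member and by -1.3 kcal/mol for the hydrogen member between M06-2X/def2-TZVP and ωB97M-V/def2-TZVP: taken as the hydrogen member's barrier less the cyclopropyl member's, the gap is +1.1 kcal/mol before the change and after, no move to the tenth.

Among 628 counted pairs that 377 reactions of the class form, the median size of a barrier's move is 1.3 kcal/mol, that of a gap's move 0.3 kcal/mol; 0.6 kcal/mol or less holds for eight of ten gaps; counted over the 302 pairs whose gap is called at M06-2X/def2-TZVP: the same order at ωB97M-V/def2-TZVP in 245, the other order in none, too close to call in 57; the count holds this pair too.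

If a further pair of this class is in question, the gap at M06-2X/def2-TZVP stands for the gap at ωB97M-V/def2-TZVP, give or take 0.6 kcal/mol in eight cases of ten; against a gap's 0.3 kcal/mol, a barrier's own median move is 1.3 kcal/mol: twice as much or more; none of these numbers says how accurate either level is.

This pair's own move of the gap, 0.0 kcal/mol, lies within the 0.6 kcal/mol of eight in ten; the pair's order holds: the cyclopropyl member has the lower barrier at M06-2X/def2-TZVP and at ωB97M-V/def2-TZVP.

How often such an estimate holds was counted on some computed cases of the class; for further cases it may hold less often.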